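`C[C:8]#[N+:2][N-:9]/[CH:7]=[C:10](/C1CCCC1)[CH3:6]`

The bond to be made is H6-C8, and the bond to be broken is H6-C6, in this step: `C[C:8]#[N+:2][N-:9]/[CH:7]=[C:10](/C1CCCC1)[CH3:6]>>C/[CH:8]=[N:2]/[N:9]=[CH:7]\[C:10](C1CCCC1)=[CH2:6]`.

The step drawn here, read from left to right, is a [1,6] shift of hydrogen from a methyl group, cis to the dipole on the far carbon of the vinyl group, to the nitrile carbon of an N-vinyl nitrile imine, giving an azine. This shift is one of two rival steps of this nitrile imine, and this calculation does not show it to beat the other, ring closure to a 4H-pyrazole.

What is the molecule on the left? It is the nitrile imine `C[C:8]#[N+:2][N-:9]/[CH:7]=[C:10](\[CH3:6])C1CCCC1`. Its reacting skeleton is an open chain of six atoms, running C6, C10, C7, N9, N2, C8. N2 bears a formal plus charge and N9 a formal minus charge. C8 and N2 share a triple bond, C7 and C10 share a double bond, and H6 is one of the three hydrogen atoms on C6.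

What is the molecule on the right? It is the azine `[CH2:6]=[C:10](/[CH:7]=[N:9]\[N:2]=[CH:8]\C)C1CCCC1`, which carries no formal charge as drawn. The former H6 stands on C8, and C6 is a methylene end.

Which bonds between heavy atoms differ in the drawing? N2-C8 drops to a double bond. C7-N9 rises to a double bond. C10-C7 drops to a single bond. C6-C10 rises to a double bond.

Which groups stand at the ends of the chain? C8, the atom that takes up H6, bears a methyl group. C6 is bonded to C10, and C10 bears a cyclopentyl group.

Energies, geometries and harmonic frequencies alike come from B3LYP-D3(BJ)/def2-SVP, gas phase; throughout this class one molecule becomes another; for both reaction energies the reactant side's energy is taken off the product side's: a difference between the reactant and the product, each at its lowest located minimum; free energies are for ideal gases at 298.15 K, each species at 1 atm; the entropy term of a correction is minus that temperature times the change of entropy, so a loss of entropy gives it a plus sign. A correction of +2.1 kcal/mol leads from this step's reaction energy of -17.6 kcal/mol in electronic energy to -15.5 kcal/mol in free energy. +2.0 kcal/mol is the entropy term by itself: with the count of molecules unchanged, translation carries over and rotation nearly so; the rest of the correction, +0.1 kcal/mol, is zero-point energy and thermal enthalpy.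

Over all 17,607 computed steps in which one molecule becomes another, whatever their class, none larger than 26 non-hydrogen atoms, the corrections have +0.1 kcal/mol as their median, and four in five of them lie from -1.6 kcal/mol to +3.1 kcal/mol; so the rule by the count of molecules reads, for a step of no known class: its electronic reaction energy unchanged, with 3.0 kcal/mol as the margin. Counting this class alone, 99 steps give a median correction of +1.4 kcal/mol, four in five between +0.6 kcal/mol and +2.5 kcal/mol; this step's own correction lies inside that range. Knowing the class sharpens the estimate: add 1.4 kcal/mol to the electronic reaction energy of a further step to reach the one in free energy, margin 1.1 kcal/mol, and at least four in five of the counted corrections lie that near the median; the two margins come from how far the corrections scatter; the error of the level itself is in neither; 1.1 kcal/mol on a median correction of 1.4 kcal/mol: more than half: what the class adds for a further step is the direction of the correction more than a number.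

On this step the rule by the count of molecules adds nothing: -17.6 kcal/mol against -15.5 kcal/mol computed, 2.1 kcal/mol apart, inside the count's margin of 3.0 kcal/mol. By the class's median, -17.6 kcal/mol plus 1.4 kcal/mol, the estimate for this step is -16.2 kcal/mol: a gap of 0.7 kcal/mol to the computed -15.5 kcal/mol, inside the class's margin of 1.1 kcal/mol; on this step the class's rule is the closer of the two.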